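What sits on the reacting atoms of `FC(F)[CH2:8][OH:9].CC(C)C/[CH:2]=[N:3]/C>>FC(F)[CH:8]=[O:9].CC(C)C[CH2:2][NH:3]C`? C8 carries the difluoromethyl group, O9 with its H9, and H8. C2 carries an isobutyl group and is joined to N3 by a double bond, and N3 carries a methyl group. As drawn, from left to right, this step is an uncatalysed transfer of two hydrogens from an alcohol to an imine.

Which bonds must change? H8-C2 and H9-N3 form, H8-C8 and O9-H9 break, C8-O9 rises to a double bond and C2-N3 drops to a single bond.

What would these structures lead one to expect? The forecaster pictured both hydrogens moving in one concerted event through a cyclic arrangement. The forecaster argued that charge separation in the ring should make this transfer costly. It thought the difluoromethyl group should make H8 less hydride-like and raise the barrier. For the balance of the exchange, one would expect hydrogenating a carbon-nitrogen double bond and a carbonyl to release similar amounts of energy. The forecaster reasoned that the difluoromethyl group would make the aldehyde less favourable relative to its alcohol, which would leave the step uphill.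

Before any energy can mean something, the convention has to be fixed. Here the level is ωB97M-V/def2-TZVP//B3LYP-D3(BJ)/def2-SVP in the gas phase, energies are told in electronic energy and a barrier is measured from the separated molecules, save where something else is named.

How high is the saddle point, then? The calculation finds a barrier that comes to 29.9 kcal/mol above the separated molecules, in electronic energy at ωB97M-V/def2-TZVP//B3LYP-D3(BJ)/def2-SVP in the gas phase. The blind forecast of 38.0 kcal/mol for the barrier in electronic energy above the separated molecules at ωB97M-V/def2-TZVP//B3LYP-D3(BJ)/def2-SVP in the gas phase proved 8.1 kcal/mol too high.

What if the count starts at the minimum at the reactant end of the path? That zero brings a barrier that comes to 38.7 kcal/mol above the complex of the two partners, in electronic energy at ωB97M-V/def2-TZVP//B3LYP-D3(BJ)/def2-SVP in the gas phase. How far apart do the two zeros lie at the level of the geometries? Counted from the complex of the two partners the barrier in electronic energy at B3LYP-D3(BJ)/def2-SVP in the gas phase is 13.5 kcal/mol higher than counted from the separated molecules. The depth of the complex is no sharp number here: in a double-zeta basis close partners borrow each other's basis functions, and that lowers both the complex and the transition state by a few kcal/mol against the separated molecules.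

How much hangs on the method, with the same geometries kept? The barrier in electronic energy above the separated molecules in the gas phase, always with the saddle point and the minima on both sides as optimised at B3LYP-D3(BJ)/def2-SVP, comes to 18.9 kcal/mol at B3LYP-D3(BJ)/def2-SVP, 30.0 kcal/mol at M06-2X/6-311+G(d,p), 30.6 kcal/mol at M06-2X/def2-TZVP, 23.0 kcal/mol at PBE0-D3(BJ)/def2-TZVP and 29.9 kcal/mol at ωB97M-V/def2-TZVP. Each shift against the level of the geometries can be asked about in turn. To begin, in electronic energy in the gas phase, the change from B3LYP-D3(BJ)/def2-SVP to M06-2X/6-311+G(d,p)//B3LYP-D3(BJ)/def2-SVP raises the barrier, counted from the separated molecules, by 11.1 kcal/mol. Next, in electronic energy in the gas phase, the change from B3LYP-D3(BJ)/def2-SVP to M06-2X/def2-TZVP//B3LYP-D3(BJ)/def2-SVP raises the barrier, counted from the separated molecules, by 11.7 kcal/mol. A third comparison remains: in electronic energy in the gas phase, the change from B3LYP-D3(BJ)/def2-SVP to PBE0-D3(BJ)/def2-TZVP//B3LYP-D3(BJ)/def2-SVP raises the barrier, counted from the separated molecules, by 4.1 kcal/mol.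

One question is left before the products: does a surrounding continuum move the saddle point? At B3LYP-D3(BJ)/def2-SVP, in electronic energy, a conductor-like polarizable continuum model of acetonitrile in place of the gas phase moves the barrier, counted from the separated molecules, by 0.3 kcal/mol: the two values count as about the same; at B3LYP-D3(BJ)/def2-SVP, in electronic energy, the SMD (solvation model based on density) continuum model of acetonitrile in place of the gas phase moves the barrier, counted from the separated molecules, by 0.0 kcal/mol: the two values count as about the same. Then at B3LYP-D3(BJ)/def2-SVP, in electronic energy, a conductor-like polarizable continuum model of toluene in place of the gas phase moves the barrier, counted from the separated molecules, by 0.3 kcal/mol: the two values count as about the same; at B3LYP-D3(BJ)/def2-SVP, in electronic energy, the SMD (solvation model based on density) continuum model of toluene in place of the gas phase moves the barrier, counted from the separated molecules, by 0.1 kcal/mol: the two values count as about the same.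

Where does the step lead? On the balance of the two sides, the blind forecast of 3.0 kcal/mol for the reaction energy in electronic energy between the separate, relaxed molecules of the two sides at ωB97M-V/def2-TZVP//B3LYP-D3(BJ)/def2-SVP in the gas phase proved 1.9 kcal/mol too low, which counts as a hit. The step shows a 4.9 kcal/mol reaction energy between the separate, relaxed molecules of the two sides, in electronic energy at ωB97M-V/def2-TZVP//B3LYP-D3(BJ)/def2-SVP in the gas phase. The path has an 11.1 kcal/mol reaction energy between the minima at the two ends of the path, in electronic energy at ωB97M-V/def2-TZVP//B3LYP-D3(BJ)/def2-SVP in the gas phase. It also has a 10.6 kcal/mol reaction energy between the minima at the two ends of the path, in electronic energy at B3LYP-D3(BJ)/def2-SVP in the gas phase.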